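How far is the barrier of this step corrected, and what margin do I keep on a further step of its class?

Good question, and the answer begins with the drawing: `Fc1cccc(C2([S@@H+:9][SiH2-:2])CC2)c1>>Fc1cccc(C2([S:9][SiH3:2])CC2)c1`. As drawn, from left to right, this step is a shift of a hydrogen from sulfur to silicon in the Lewis adduct of a silylene with a single thiol molecule, the second half of the insertion into the S-H bond, computed in the gas phase.

Let us take the reacting atoms one at a time. S9 holds three bonds, to H9, to Si2 and to a carbon atom that carries no label, and it bears a formal positive charge. Si2 also holds three bonds, to S9 and to two hydrogens, and it bears a formal negative charge. The two formal charges cancel over the molecule, and they stand on adjacent atoms.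

Now look at the unlabelled carbon. It belongs to a three-membered ring of carbon atoms, and two methylene groups complete that ring. It also carries a benzene ring, which has a fluorine atom in the meta position relative to this carbon.

The change itself involves one hydrogen and its two neighbours: the S9-H9 bond breaks and the Si2-H9 bond forms. In the product, Si2 bears three hydrogens and is neutral, and S9 bears two bonds and is neutral as well.

The two barriers told here count from the reactant at its lowest located minimum; in this class one molecule passes through the saddle point; all at B3LYP-D3(BJ)/def2-SVP, geometries and harmonic frequencies too, as an ideal gas at 298.15 K and 1 atm. Three terms lead from the electronic barrier to the free energy of activation: zero-point energy, thermal enthalpy, and minus the temperature times the entropy, each as a change. This step's correction, -2.5 kcal/mol, is the barrier in free energy, 12.7 kcal/mol, less the electronic barrier, 15.2 kcal/mol. By itself the entropy term is -0.1 kcal/mol: on one molecule's way to the saddle point, translation and nearly all rotation stay as they were. 141 of this class's steps give a median correction of -2.2 kcal/mol; their middle four fifths span -2.8 kcal/mol to -1.7 kcal/mol; the step told here lies inside that range. With only the electronic barrier of a further step in hand: take off 2.2 kcal/mol, keep 0.6 kcal/mol as margin; at least four of five counted steps lay inside. Here: 15.2 kcal/mol less 2.2 kcal/mol leaves 13.0 kcal/mol, against 12.7 kcal/mol computed: 0.3 kcal/mol apart, inside the margin.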